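The isopropoxy member is drawn as `CC(C)O/[CH:9]=[CH:3]\[CH2:2][O:5][C:8]#[N:7]>>CC(C)O[C@@H:9]([CH:3]=[CH2:2])[N:7]=[C:8]=[O:5]`, and the 4-chlorophenyl member as `Clc1ccc(/[CH:9]=[CH:3]\[CH2:2][O:5][C:8]#[N:7])cc1>>Clc1ccc([C@H:9]([N:7]=[C:8]=[O:5])[CH:3]=[CH2:2])cc1`.

One class holds both reactions shown: taken from left to right as drawn, either one is a [3,3]-sigmatropic rearrangement of an allylic cyanate or thiocyanate to an isocyanate or isothiocyanate.

Both members carry the same six labelled atoms, which form a chain on the left-hand side: C9, C3, C2, O5, C8 and N7. On that side, C9 and C3 are joined by a double bond, C2 is a methylene carbon bonded to O5, and O5 holds the cyano group, made up of C8 and N7. The right-hand side of each member is an isocyanate, with N7 bonded to C9 and a terminal methylene at C2. Between the two sides, the new bond N7-C9 forms and O5-C2 breaks. C3-C9 drops to a single bond, C2-C3 rises to a double bond, C8-O5 rises to a double bond, and N7-C8 drops to a double bond. The one group that is changed sits on C9. In the isopropoxy member it is the isopropoxy group, bonded to C9 through its oxygen; in the 4-chlorophenyl member it is the 4-chlorophenyl group, bonded to C9 through a ring carbon. C9 is an atom whose bonds change, and the group stands directly on it on both sides of each reaction.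

Right-hand side less left-hand side, taken between the reactant and the product, each at its lowest located minimum: that is either member's reaction energy; lower means more negative or less positive, and a lower member is named only where the two differ by more than 1.0 kcal/mol; the level B3LYP-D3(BJ)/def2-SVP and electronic energy are common to the four reaction energies; in the solvent model no structure is relaxed again: reactants and products stand as optimised in the gas phase. For the reaction energy in the gas phase the calculation returns -25.0 kcal/mol for the isopropoxy member and -27.6 kcal/mol for the 4-chlorophenyl member: the 4-chlorophenyl member is lower in reaction energy by 2.6 kcal/mol. In a conductor-like polarizable continuum model of toluene, -23.2 kcal/mol is computed as the reaction energy of the isopropoxy member, -26.0 kcal/mol as that of the 4-chlorophenyl member: the 4-chlorophenyl member is lower in reaction energy by 2.8 kcal/mol. The difference, the 4-chlorophenyl member's reaction energy less the isopropoxy member's, is itself a reaction energy: that of a formal exchange, the 4-chlorophenyl member's reaction run forwards and the isopropoxy member's run backwards. As the medium changes, the isopropoxy member's reaction energy shifts by +1.8 kcal/mol, the 4-chlorophenyl member's by +1.6 kcal/mol: the difference goes from -2.6 kcal/mol to -2.8 kcal/mol, a change of 0.2 kcal/mol. In this class, where 205 pairs of 147 reactions are counted, a reaction energy shifts by 1.5 kcal/mol in the median, a difference by 0.2 kcal/mol (sizes only); eight in ten differences change by 0.5 kcal/mol at most; for the 151 pairs that can be ranked in the gas phase, the ranking in the conductor-like model of toluene is the same in 143, reversed in none and too close to call in 8; that count includes this pair. For one more pair from the class, the difference in the gas phase serves as the estimate in the conductor-like model of toluene, to within 0.5 kcal/mol eight times out of ten; in 143 of the 151 ranked pairs the lower member stays the same; single reaction energies are shifted at least twice as much, 1.5 kcal/mol against 0.2 kcal/mol in the median; what is measured is the change of medium, not the error of the continuum model. For this pair the rule is off by 0.2 kcal/mol, a miss within the 0.5 kcal/mol that covers eight pairs in ten; the ranking is the same both times: the 4-chlorophenyl member lies lower in the gas phase and in the conductor-like model of toluene.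

How often such an estimate holds was counted on some computed cases of the class; for further cases it may hold less often.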